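`c1ccc([CH:6]=[N+:2]=[N-:4])cc1.FC(F)C[C:7]#[CH:1]`

The ring of atoms in which the bonds change has five members, C6, N2 and N4 from one molecule and C7 and C1 from the other: `c1ccc([CH:6]=[N+:2]=[N-:4])cc1.FC(F)C[C:7]#[CH:1]>>FC(F)C[C:7]1=[CH:1][N:4]=[N:2][C@H:6]1c1ccccc1`. The molecule with the three-atom chain is phenyldiazomethane. Its C6 carries one hydrogen and the phenyl ring, and the chain runs from C6 through N2 to N4, with a formal plus on N2 and a formal minus on the end atom N4. The other molecule is a terminal alkyne. C1 is its end carbon, with one hydrogen. C7 is the inner carbon, and on it sits a methylene group attached to a carbon that bears two fluorines and a hydrogen. Two bonds form: C6-C7 joins the phenyl-bearing carbon to the substituted alkyne carbon, and N4-C1 joins the end nitrogen to the alkyne's end carbon. C6-N2 drops to a single bond, and C7-C1 drops to a double bond. New in the product is a neutral five-membered ring with two adjacent nitrogens. C6 now has four single bonds and is a stereocentre, and C1 bears its hydrogen and N4.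

For this reaction's class there is a card (the numbers of one class's reactions, counted together), made from 44 reactions that we computed ourselves; as drawn, each is a 1,3-dipolar cycloaddition of a diazo compound to an alkyne; these reactions all pair a diazo compound with a terminal alkyne; of each the card counts the path that bonds the substituted carbon of the alkyne to the carbon end of the dipole. The setting: electronic energy, ωB97M-V/def2-TZVP//B3LYP-D3(BJ)/def2-SVP, the gas phase; a barrier is measured from the separated molecules. The card's barriers: median 15.3 kcal/mol; eight in ten from 12.3 kcal/mol to 18.8 kcal/mol. On its own members, one left out at a time, the card's estimate errs by 2.6 kcal/mol on the mean and stays within two kcal/mol for 55% of them. This reaction's own estimate, made without it, is 15.6 kcal/mol. This reaction's barrier from the calculation itself is 15.0 kcal/mol. That lies inside the span of the card's middle eight tenths. The estimate stands 0.6 kcal/mol too high, which is smaller than the 2.6 kcal/mol that the card errs by on the mean. At the saddle point, for C6-C7 eight of ten of the card's reactions have 2.24 Å to 2.34 Å, the card estimates 2.27 Å, and the calculation gives 2.27 Å; for N4-C1 eight of ten of the card's reactions have 2.12 Å to 2.33 Å, the card estimates 2.30 Å, and the calculation gives 2.24 Å.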